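The bonds to be made and broken stand in the reaction as drawn, `O=[C:1]([CH:6]=[N+:9]=[N-:8])[CH2:3]CF>>[N:8]#[N:9].O=[C:1]=[CH:6][CH2:3]CF`: C3-C6 forms, while C3-C1 and C6-N9 break. As drawn, from left to right, this step is a Wolff rearrangement.

The reactant is a diazo ketone, an open chain with no ring. C1 is the carbonyl carbon and has three neighbours: the carbonyl oxygen, C6 and C3. C6 is the diazo carbon; it carries one hydrogen and is joined to N9 by a double bond. N9 is the central nitrogen of the diazo group, with a formal positive charge, and N8 is the terminal nitrogen, with a formal negative charge. C3 is a methylene carbon, and its other carbon neighbour is a second methylene carbon, which carries the fluorine. No bond of that second methylene carbon or of the fluorine changes in this step. One molecule enters the step, and two leave it. C3 exchanges one carbon partner for another: C3-C1 breaks and C3-C6 forms, so the fluoroethyl chain passes from the carbonyl carbon to the adjacent diazo carbon. C6-N9 breaks in the same step, and N8 and N9 leave as dinitrogen, in which N9-N8 is a triple bond where the reactant has a double bond. C1-C6 rises to a double bond, and the product `O=[C:1]=[CH:6][CH2:3]CF` is a ketene: C1 bears two double bonds, to oxygen and to C6, and C6 bears its hydrogen and the chain through C3. Neither product carries a formal charge.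

The geometries come from B3LYP-D3(BJ)/def2-SVP; the barriers, electronic energies in the gas phase, count from the reactant at its lowest located minimum. This step's barrier reads 44.6 kcal/mol at B3LYP-D3(BJ)/def2-SVP and 38.1 kcal/mol at B3LYP-D3(BJ)/def2-TZVP, a move by -6.5 kcal/mol. Among the 97 steps of its class computed alike the median move is -5.7 kcal/mol; between -6.3 kcal/mol and -4.9 kcal/mol lie eight of ten: this step lies under the lower end of that span. A next step of this class computed alike: its barrier at B3LYP-D3(BJ)/def2-SVP plus the class's median, give or take 0.8 kcal/mol, is what to expect at B3LYP-D3(BJ)/def2-TZVP: it held in eight of ten or more of these steps. This step's own sum, 38.9 kcal/mol, misses its barrier at B3LYP-D3(BJ)/def2-TZVP by 0.8 kcal/mol: within the allowance.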